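Take nothing on trust, not even the drawing, and begin at the reactant end of the path, where two separate molecules stand side by side. The whole step is written as `[CH2:8]=[NH+:3][CH2-:6].c1cc(C[C:2]#[CH:7])co1>>c1cc(C[C:2]2=[CH:7][CH2:8][NH:3][CH2:6]2)co1`.

The step drawn here, read from left to right, is a 1,3-dipolar cycloaddition of an azomethine ylide to an alkyne.

Read the left side atom by atom. In the first molecule N3 bears a hydrogen and a formal positive charge. It is joined to C8 by a double bond and to C6 by a single bond, and C6 is a methylene end with a formal negative charge. In the second molecule C2 and C7 share a triple bond. C7 bears a hydrogen, and C2 bears a methylene group that leads to a furan ring. That ring carries no label and is drawn alike on both sides.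

Now read the right side. C8 is bonded to C7 and C6 is bonded to C2, so two bonds form, C8-C7 and C6-C2. A ring of five atoms closes through C2, C7, C8, N3 and C6. C7-C2 drops to a double bond, and C8-N3 drops to a single bond. N3 keeps its hydrogen, and the formal charges on N3 and C6 are gone from the drawing.

The drawing stops there, and the numbers need their terms. For energies, what follows is electronic energy at B3LYP-D3(BJ)/def2-SVP in the gas phase, with each barrier counted from the complex of the two partners, wherever nothing else is named. For bonds, bond orders are Wiberg bond orders in the IAO basis.

How far apart do C8 and C7 stand, and C6 and C2, on the climb? 25% of the way along the stretch of the path in which the bonds change, the electronic energy at B3LYP-D3(BJ)/def2-SVP in the gas phase lies 3.4 kcal/mol above the complex of the two partners; C8-C7 measures 2.53 Å (bond order 0.20), C6-C2 measures 2.53 Å (0.19).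

Where does the transition state lie? 26% of the stretch of the path in which the bonds change lies before the transition state.

Is it early or late? Early or late is judged here by the bond orders: on average the two forming bonds have come 18% of their way at the transition state (early under 40%, late over 60%), which makes it early; the place on the way, in per cent of the stretch, is a second measure.

How high is it? The calculation gives a barrier of 3.5 kcal/mol above the complex of the two partners, in electronic energy at B3LYP-D3(BJ)/def2-SVP in the gas phase. Beside it stands a barrier of 4.4 kcal/mol above the complex of the two partners, in electronic energy at ωB97M-V/def2-TZVP//B3LYP-D3(BJ)/def2-SVP in the gas phase.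

Do C8-C7 and C6-C2 change together, or one after the other? Along the path C8-C7 and C6-C2 change together.

At what point does each of the two reach its midway mark? C8-C7 is half changed at 50% of the stretch of the path in which the bonds change, and C6-C2 is half changed at 51% of that stretch.

Look once more at the atom pairs C8 and C7, C6 and C2. 50% of the way along the stretch of the path in which the bonds change, the electronic energy at B3LYP-D3(BJ)/def2-SVP in the gas phase lies 3.9 kcal/mol below the complex of the two partners; C8-C7 measures 2.22 Å (bond order 0.52), C6-C2 measures 2.22 Å (0.50).

The path goes on beyond the point at 50% of that stretch: the energy there is still 76.4 kcal/mol above the minimum at the product end of the path. The calculation assigns the step a -80.3 kcal/mol reaction energy between the minima at the two ends of the path, in electronic energy at B3LYP-D3(BJ)/def2-SVP in the gas phase.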